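How far along its path does the saddle point lie in the step `Fc1ccc([C:2](=[CH2:1])/[CH:7]=[CH:3]\[CH3:9])cc1>>Fc1ccc(/[C:2]([CH3:1])=[CH:7]/[CH:3]=[CH2:9])cc1`, and where does that stand among steps of its class?

Let us begin with what sits on the reacting atoms, as drawn. On the left stands a diene. A terminal methylene carbon, C1, is double-bonded to C2, C2 is joined by a single bond to C7, and C7 is double-bonded to C3. C2 carries the para-fluorophenyl group, which places that aryl group directly on a reacting atom, next to the methylene end. C3 carries the methyl group whose carbon is C9, and H9 is one of the three hydrogens on that methyl group. C7 and C3 each bear one hydrogen, and C1 bears two. The fluorine stands para to C2 on the phenyl ring and is bonded to none of the reacting atoms. The double bond between C7 and C3 is drawn cis, with C2 and C9 on the same side of it.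

On the right stands another diene with the same carbon skeleton. C9 is now the methylene end, double-bonded to C3. C3 is joined by a single bond to C7, and C7 is double-bonded to C2. C2 still carries the aryl group, and it now also carries a methyl group, whose carbon is C1 and which holds H9. Across the double bond between C2 and C7, C1 and C3 are drawn cis.

The step drawn here, read from left to right, is a [1,5]-sigmatropic hydrogen shift.

Now follow the chain C1, C2, C7, C3, C9. It has five carbons, with H9 on one end of it in the reactant and on the other end in the product. H9-C1 forms, and H9-C9 breaks. The carbon skeleton stays intact, and the remaining changes are changes of bond order along the chain. C9-C3 rises to a double bond, and C7-C2 rises to a double bond. C3-C7 drops to a single bond, and C2-C1 drops to a single bond. Each of the two double bonds thus moves one position along the chain. The methyl group of the reactant becomes the methylene end of the product, and the methylene end of the reactant becomes the methyl group of the product. The phenyl ring and its fluorine stand unchanged on both sides.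

A bond's progress is the share made of its change in Wiberg bond order from end to end of the path; the energies, electronic, in the gas phase, at B3LYP-D3(BJ)/def2-SVP, count from the minimum at the reactant end of the path. 32.2 kcal/mol up to the saddle point, +0.2 kcal/mol from end to end of the path. The saddle point in numbers: H9-C1 1.43 Å (bond order 0.47) and H9-C9 1.43 Å (bond order 0.46). At the saddle point the two forming and breaking bonds have come 50% of their way on the mean; its class, 508 steps computed alike, has a median of 49%, with eight of ten from 47% to 51%: this step lies at the upper edge of that span, within a point of its end. These steps split at their median reaction energy, -3.4 kcal/mol: the half with the lower reaction energies has its saddle points at a median of 49%, the other half at 50%: within a point of each other: in this class the two halves do not part; this step is of the half with the higher reaction energies. Three classes, computed alike and ordered by their median reaction energies, each with that median and, behind it, the median of how far the bonds have come at its saddle points: 78 steps of the kind a Diels-Alder reaction with an alkyne as the dienophile: -54.9 kcal/mol, 29%; 32 steps of the kind a cycloreversion of a primary ozonide to a carbonyl oxide and a carbonyl compound: -10.1 kcal/mol, 54%; this step's own class, 508 steps: -3.4 kcal/mol, 49%. Eight of ten or more of the steps of this step's class keep within 2 points of its median; allow for as much on a next step of the class.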